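Let us start with what is drawn. The reactant is `C=C(C)CN(C)C=O`, with labels `C[C:8](C[N:3](C)[CH:1]=O)=[CH2:6]`. N3 is an amide nitrogen: it carries a methyl group, the formyl carbon C1 with its oxygen, and a methylene group that leads to C8. C8 bears a methyl group and is doubly bonded to the terminal methylene C6. So the formyl group and the alkene sit in one molecule, with one methylene between N3 and C8.

Now the product, `CN1CC1(C)CC=O`, with labels `C[C:8]1([CH2:6][CH:1]=O)C[N:3]1C`. Here the nitrogen, its methylene neighbour and the methyl-bearing carbon make a three-membered ring, and the formyl group hangs on a methylene outside that ring. We read off the changes bond by bond. N3-C1 breaks. C1-C6 forms. N3-C8 forms. C8-C6 drops to a single bond. In effect the nitrogen and its formyl group add across the alkene, one to each carbon. At the saddle point the reacting atoms C1, N3, C8 and C6 form a ring of four atoms.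

What do we want to know? How high is the barrier for such a step, and how far does that number depend on the level we ask? The saddle point and the minima on both sides were optimised at B3LYP-D3(BJ)/def2-SVP, and the other levels are single points on those structures. Before any energy goes on the board, our convention: what follows is electronic energy at B3LYP-D3(BJ)/def2-SVP in the gas phase wherever nothing else is named, with each barrier counted from the minimum at the reactant end of the path.

With the geometry's own level the step shows a 68.4 kcal/mol barrier in electronic energy above the minimum at the reactant end of the path at B3LYP-D3(BJ)/def2-SVP in the gas phase. Next we write a 68.4 kcal/mol barrier in electronic energy above the minimum at the reactant end of the path at B3LYP/def2-SVP//B3LYP-D3(BJ)/def2-SVP in the gas phase. Then, below it, comes a 67.5 kcal/mol barrier in electronic energy above the minimum at the reactant end of the path at ωB97M-V/def2-TZVP//B3LYP-D3(BJ)/def2-SVP in the gas phase.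

And where does the product end lie? The optimisation level yields a reaction energy in electronic energy between the minima at the two ends of the path at B3LYP-D3(BJ)/def2-SVP in the gas phase that comes to 27.9 kcal/mol. Beside it we put a reaction energy in electronic energy between the minima at the two ends of the path at B3LYP/def2-SVP//B3LYP-D3(BJ)/def2-SVP in the gas phase that comes to 27.8 kcal/mol. The third entry is a reaction energy in electronic energy between the minima at the two ends of the path at ωB97M-V/def2-TZVP//B3LYP-D3(BJ)/def2-SVP in the gas phase that comes to 23.9 kcal/mol.

Now the shifts of the barrier, in the same order of levels. Set against B3LYP-D3(BJ)/def2-SVP, B3LYP/def2-SVP//B3LYP-D3(BJ)/def2-SVP moves the barrier, counted from the minimum at the reactant end of the path, by 0.1 kcal/mol, which counts as about the same, both in electronic energy in the gas phase. Set against B3LYP-D3(BJ)/def2-SVP, ωB97M-V/def2-TZVP//B3LYP-D3(BJ)/def2-SVP moves the barrier, counted from the minimum at the reactant end of the path, by 0.9 kcal/mol, which counts as about the same, both in electronic energy in the gas phase.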